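What has to happen to the bonds in `COc1ccc(/[CH:5]=[CH:3]/[CH2:8][Se@@:2](C)=[O:9])cc1>>COc1ccc([C@H:5]([CH:3]=[CH2:8])[O:9][Se:2]C)cc1`?

The bond to be made is C5-O9, and the bond to be broken is C8-Se2. As drawn, from left to right, this step is a [2,3]-sigmatropic rearrangement of an allylic sulfoxide or selenoxide (the Mislow-Evans type). On the left stands `COc1ccc(/[CH:5]=[CH:3]/[CH2:8][Se@@:2](C)=[O:9])cc1`, an allylic selenoxide. Its selenium, Se2, carries three groups as drawn: a methyl group, the oxygen O9 through a double bond, and the methylene carbon C8. Se2 is a stereocentre in this drawing. C8 is joined to C3, and C3 is joined by a trans double bond to C5. C5 bears one hydrogen and a benzene ring, and that ring has a methoxy group para to C5. On the right stands `[CH2:8]=[CH:3][C@H:5]([O:9][Se:2]C)c1ccc(OC)cc1`, a selenenate ester. O9 links C5 to Se2, and Se2 has two neighbours, O9 and the methyl group. C5 is a stereocentre here, with four different neighbours: hydrogen, O9, the ring and C3. C3-C8 rises to a double bond, and C8 is the methylene end of a terminal vinyl group. C5-C3 drops to a single bond, and Se2-O9 drops to a single bond.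

All energies are electronic energies in the gas phase; reaction energies are differences between the reactant and the product, each at its lowest located minimum; the geometries come from B3LYP-D3(BJ)/def2-SVP and stay the same at both levels. At B3LYP-D3(BJ)/def2-SVP this step's reaction energy is -13.5 kcal/mol; at B3LYP-D3(BJ)/def2-TZVP it is -6.4 kcal/mol: a shift of +7.1 kcal/mol. In this class, with 139 steps counted, the median shift is +11.6 kcal/mol and eight of ten fall between +6.5 kcal/mol and +13.0 kcal/mol; this step, one of those counted, lies inside that span. On a further step of the class, add 11.6 kcal/mol to its reaction energy at B3LYP-D3(BJ)/def2-SVP to estimate the one at B3LYP-D3(BJ)/def2-TZVP, allowing 5.1 kcal/mol, as far as that span reaches from the median; it is the shift's spread that the margin measures: how near either level comes to the true value is another matter. This step by the rule: -13.5 kcal/mol plus 11.6 kcal/mol comes to -1.9 kcal/mol, where B3LYP-D3(BJ)/def2-TZVP gives -6.4 kcal/mol; the difference, 4.5 kcal/mol, is inside the margin.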